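In `C[c:1]1[o:8][cH:3][n:5][cH:2]1` a methyl group sits on C1, a carbon of a five-membered ring in which C1 is joined to O8 and to C2. C2 carries H2 and is bonded to N5. C3, a ring carbon with its own hydrogen, lies between N5 and O8. The product `C[CH:1]=[C:2]=[N:5][CH:3]=[O:8]` is an open chain. The ring opens where C1-O8 breaks. The hydrogen changes its carbon in the same step: C2-H2 breaks and C1-H2 forms. C1 then holds the methyl group and the former H2, while C2 is left with no hydrogen and stands between two double bonds, one to C1 and one to N5. C3 and O8 end as a formyl group on N5. At the saddle point the reacting atoms form a ring of six atoms.

The saddle point and the minima on both sides of it were optimised at B3LYP-D3(BJ)/def2-SVP in the gas phase. Every other level is a single point on those geometries. Two things are open. How high is the barrier of a step that opens a ring and moves a hydrogen between neighbouring carbons? And how does that number differ from one level to another? An energy needs its convention, and here barriers are counted from the minimum at the reactant end of the path; unless something else is named they are given in electronic energy, in the gas phase, at B3LYP-D3(BJ)/def2-SVP.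

The shifts come before the barriers themselves, with the level of the same family taken at the start. In the calculation, going from B3LYP-D3(BJ)/def2-SVP to B3LYP/def2-SVP//B3LYP-D3(BJ)/def2-SVP, in electronic energy in the gas phase, moves the barrier, counted from the minimum at the reactant end of the path, by 0.3 kcal/mol, which counts as about the same. For the next level, going from B3LYP-D3(BJ)/def2-SVP to M06-2X/def2-TZVP//B3LYP-D3(BJ)/def2-SVP, in electronic energy in the gas phase, raises the barrier, counted from the minimum at the reactant end of the path, by 3.0 kcal/mol. For the remaining one, going from B3LYP-D3(BJ)/def2-SVP to ωB97M-V/def2-TZVP//B3LYP-D3(BJ)/def2-SVP, in electronic energy in the gas phase, raises the barrier, counted from the minimum at the reactant end of the path, by 1.8 kcal/mol.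

Now the barriers, in the same order of levels. The optimised structures have an 81.9 kcal/mol barrier in electronic energy above the minimum at the reactant end of the path at B3LYP-D3(BJ)/def2-SVP in the gas phase. The single points then yield an 81.6 kcal/mol barrier in electronic energy above the minimum at the reactant end of the path at B3LYP/def2-SVP//B3LYP-D3(BJ)/def2-SVP in the gas phase. Next comes an 84.9 kcal/mol barrier in electronic energy above the minimum at the reactant end of the path at M06-2X/def2-TZVP//B3LYP-D3(BJ)/def2-SVP in the gas phase. The series closes with an 83.7 kcal/mol barrier in electronic energy above the minimum at the reactant end of the path at ωB97M-V/def2-TZVP//B3LYP-D3(BJ)/def2-SVP in the gas phase.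

What does the open chain cost relative to the ring? The computed answer at the geometry's own level is a 27.5 kcal/mol reaction energy in electronic energy between the minima at the two ends of the path at B3LYP-D3(BJ)/def2-SVP in the gas phase. Beside it stands a 26.7 kcal/mol reaction energy in electronic energy between the minima at the two ends of the path at B3LYP/def2-SVP//B3LYP-D3(BJ)/def2-SVP in the gas phase. The third value is a 30.2 kcal/mol reaction energy in electronic energy between the minima at the two ends of the path at M06-2X/def2-TZVP//B3LYP-D3(BJ)/def2-SVP in the gas phase. The fourth is a 30.2 kcal/mol reaction energy in electronic energy between the minima at the two ends of the path at ωB97M-V/def2-TZVP//B3LYP-D3(BJ)/def2-SVP in the gas phase.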